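A: On seeing `C/[CH:8]=[CH:1]\[CH2:9][O:5]/[CH:6]=[CH:7]/N1CCCC1`, the forecaster thought of a pericyclic rearrangement through a cyclic transition state. The atoms are there to read: O5 sits between the allyl carbon C9 and the vinyl carbon C6, and C7 carries the pyrrolidine nitrogen.

B: And the bonds?

A: C7-C8 forms and O5-C9 breaks. In the drawn structures C6-O5 rises to a double bond and C9-C1 rises to a double bond. C7-C6 drops to a single bond, and C1-C8 drops to a single bond. The product is `C[C@H:8]([CH:1]=[CH2:9])[C@@H:7](N1CCCC1)[CH:6]=[O:5]`, an aldehyde with a vinyl group.

B: What did the forecaster make of the amino group?

A: The forecaster reasoned, mistakenly, that the nitrogen on C7 would make that carbon strongly nucleophilic (an enamine nitrogen in fact pushes electron density to the far carbon, here C6). It reasoned that attack on C8 would then be easier, so the barrier should come out beneath that of an unsubstituted allyl vinyl ether.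

B: And the methyl group on C8?

A: The forecaster thought that it would cost something at the attacked carbon, but that it would also steady positive character developing in the allyl part. It expected the ordering of the chair to add to the free energy.

B: Which geometry did that lead to?

A: The forecaster argued, from the same mistaken premise, that a nucleophilic C7 should bring carbon-carbon bond making reasonably along. It expected the stretched carbon-oxygen bond to be slightly the shorter of the two. With making and breaking thought to be comparably advanced, the forecaster concluded that the transition state should lie in the middle of the path.

B: Then to the saddle point itself. What shape does it have?

A: The reacting atoms form a ring of six atoms, a chair. For the new bond, the optimised structure has a C7-C8 distance of 2.51 Å at the transition state, against a C7-C8 distance of 1.56 Å at the product end of the path.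

B: How does that sit with the forecast length?

A: On the carbon-carbon contact, the blind forecast of 2.15 Å for C7-C8 at the transition state was 0.36 Å too short.

B: And the ether bond?

A: It starts with an O5-C9 distance of 1.44 Å at the reactant end of the path, and the saddle point shows an O5-C9 distance of 2.06 Å at the transition state. The forecast of 1.95 Å for O5-C9 was 0.11 Å too short, which counts as a hit.

B: Lengths are one measure. How far has each bond come electronically?

A: A convention is needed for that: charges are IAO charges and bond orders are Wiberg bond orders in the IAO basis, at B3LYP-D3(BJ)/def2-SVP. The calculation finds a bond order of 0.22 for C7-C8 at the transition state and a bond order of 0.34 for O5-C9.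

B: As progress along each bond's own change?

A: C7-C8 has covered 23% of the way to its product bond order, and O5-C9 has covered 63% of the way to its product bond order. Breaking is thus further ahead of making than the forecaster expected in thinking them comparably advanced.

B: So what is the sequence?

A: Along the path C7-C8 lags behind O5-C9, and along the path the bonds change in one stage.

B: What about the four bonds that only change order?

A: In the oxygen-bearing fragment there is a bond order of 1.46 for C6-O5 at the transition state and a bond order of 1.36 for C7-C6. The allyl fragment has a bond order of 1.44 for C9-C1 and a bond order of 1.50 for C1-C8.

B: Do the charges move?

A: The oxygen goes from O5 with a charge of -0.37 e at the reactant end of the path to O5 with a charge of -0.42 e at the transition state. The carbon it leaves goes from C9 with a charge of -0.04 e at the reactant end of the path to C9 with a charge of -0.18 e at the transition state.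

B: Where on the path does the saddle point then stand?

A: The two forming and breaking bonds have made 43% of their change in bond order on average. As to its position, the blind forecast that the transition state would be central holds: the transition state is central.

B: Now the energies. Under which convention?

A: Here the level is ωB97M-V/def2-TZVP//B3LYP-D3(BJ)/def2-SVP in the gas phase and the energies are given in free energy (harmonic, 1 atm), unless something else is named; a barrier is counted from the minimum at the reactant end of the path. The step ends with a reaction energy in free energy (harmonic, 1 atm) between the minima at the two ends of the path at ωB97M-V/def2-TZVP//B3LYP-D3(BJ)/def2-SVP in the gas phase that comes to -16.0 kcal/mol.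

B: Does a continuum of acetonitrile change the climb?

A: In the calculation, going from the gas phase to a conductor-like polarizable continuum model of acetonitrile at B3LYP-D3(BJ)/def2-SVP, in electronic energy, lowers the barrier, counted from the reactant at its lowest located minimum, by 1.9 kcal/mol.

B: And how high is the climb, functional by functional?

A: On the same geometries, the barrier in free energy (harmonic, 1 atm) above the minimum at the reactant end of the path in the gas phase, always with the saddle point and the minima on both sides as optimised at B3LYP-D3(BJ)/def2-SVP, comes to 20.5 kcal/mol at B3LYP-D3(BJ)/def2-SVP, 19.3 kcal/mol at B3LYP-D3(BJ)/def2-TZVP, 29.5 kcal/mol at M06-2X/6-31G(d), 23.2 kcal/mol at PBE0-D3(BJ)/def2-TZVP and 28.9 kcal/mol at ωB97M-V/def2-TZVP.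

B: Against the forecast value?

A: The blind forecast of 24.0 kcal/mol for the barrier in free energy (harmonic, 1 atm) above the minimum at the reactant end of the path at ωB97M-V/def2-TZVP//B3LYP-D3(BJ)/def2-SVP in the gas phase was 4.9 kcal/mol too low.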